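The structures as drawn are these: `c1(ccccc1)CC/[CH:3]=[CH:9]/[C:4](c1ccccc1C)=O.C([S-:6])CO>>[S:6](CCO)[C@@H:3](CCc1ccccc1)/[CH:9]=[C:4](\c1ccccc1C)[O-]`. On the left, the carbonyl carbon C4 carries a phenyl ring with a methyl group next to the point of attachment, and C4 is joined to the double bond C9-C3. C3 bears a two-carbon chain that ends in a phenyl ring. The other reactant is a hydroxyethanethiolate, whose sulfur S6 holds the formal negative charge. On the right, C3-S6 forms, C9-C3 and the bond from C4 to oxygen become single and C4-C9 becomes a double bond. The oxygen on C4 now holds the negative charge, and the product is drawn with one configuration at C3.

This is a conjugate addition of a thiolate to an unsaturated carbonyl compound.

The forecaster was shown the structures, the bonds that change, the method and the questions, and no number. The forecaster reasoned that the two partners would be well bound in the gas phase. It thought a barrier counted from the bound pair should gain nothing from that binding and might even rise slightly. The alkyl chain on C3 was thought to hinder the attack somewhat and to donate slightly into the acceptor carbon, which should raise the barrier. The forecaster assumed that the ortho-methyl group would twist the aryl ring out of the carbonyl plane. It reasoned that the enone would then stay fairly electrophilic, while the ring would offer the enolate little delocalisation. It concluded that these effects should roughly cancel. The forecaster expected a nearly thermoneutral reaction. It reasoned that this and the large size of sulfur should keep the forming C3-S6 bond stretched well beyond its final length.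

Both geometries and energies come from a neural network potential, OrbMol v2. The potential imitates ωB97M-V with def2-TZVPD. Energies and geometries both include a correction from a small network trained on similar steps at the potential's target DFT level. Counting starts at the two partners' complex, in gas-phase electronic energy.

For this step the calculation arrives at a 6.1 kcal/mol barrier. The blind forecast of 6.5 kcal/mol for the barrier was 0.4 kcal/mol too high. The energy balance of the step is a 1.9 kcal/mol reaction energy from the first minimum to the last. One conformer and arrangement of the partners was followed, and a lower one may exist.

The structure of the saddle point comes next. The charges and the Wiberg bond orders were computed with GFN2-xTB. The computed structure has a bond order of 0.36 for C3-S6 at the transition state, beside a bond order of 1.51 for C9-C3 and a bond order of 1.22 for C4-C9. Between the two partners, the substrate has taken up electron density at the transition state, and the hydroxyethanethiolate has given up electron density at the saddle point.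

The distances of the forming bond remain. The product structure has C3-S6 of length 1.92 Å at the end of the path, and the saddle point has a C3-S6 separation of 2.47 Å at the saddle. The guess of 2.45 Å for C3-S6 was 0.02 Å too short. Not drawn is a hydrogen bond at all three points, from a hydroxyl hydrogen to S6. The saddle point lies below the separated partners.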